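`CO[C:4](C)=[C:9]=O.C1COC(C[CH:6]=[O:8])O1`

Student: When this ketene meets this carbonyl compound, which bonds change, and how does the change run along the path?

Tutor: The bonds to be made are C4-C6 and C9-O8, and you can read them off the reaction as drawn, `CO[C:4](C)=[C:9]=O.C1COC(C[CH:6]=[O:8])O1>>CO[C@@:4]1(C)[C:9](=O)[O:8][C@H:6]1CC1OCCO1`. Two bonds form, then, and no pair of atoms comes apart: C4-C9 drops to a single bond, and so does C6-O8. As drawn, from left to right, this step is a [2+2] cycloaddition of a ketene with a carbonyl compound to a beta-lactone.

Let us read the left side slowly. C4 carries a methoxy group and a methyl group and stands in a double bond to C9. C9 holds a second double bond, to its own oxygen. C6 is the carbonyl carbon of the other molecule: it is double-bonded to O8, carries one hydrogen, and is joined through a methylene group to a ring. That ring has five members, two of them oxygen atoms, and its bonds stay as drawn. On the right, the product holds a new ring with four members. C4 and C6 are now neighbours, as are C9 and O8, and C9 keeps its own oxygen as a carbonyl group.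

What the drawing leaves open is best put as questions, and we take them one at a time along the path. Two conventions come in here. For the energies, the level is B3LYP-D3(BJ)/def2-SVP in the gas phase and the energies are given in electronic energy, unless something else is named; a barrier is counted from the complex of the two partners. For the bonds, charges are IAO charges and bond orders are Wiberg bond orders in the IAO basis.

Now keep your eye on the atom pairs C4, C6 and C9, O8. At 2% of the stretch of the path in which the bonds change the electronic energy at B3LYP-D3(BJ)/def2-SVP in the gas phase is 11.0 kcal/mol above the complex of the two partners, with C4-C6 at 2.88 Å (bond order 0.02), C9-O8 at 2.21 Å (0.10).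

Where does the transition state lie? The transition state lies at 33% of the stretch of the path in which the bonds change.

How high is it? The calculation puts it at a barrier of 21.7 kcal/mol in electronic energy above the complex of the two partners at B3LYP-D3(BJ)/def2-SVP in the gas phase. Beside that figure stands a barrier of 24.9 kcal/mol in electronic energy above the complex of the two partners at ωB97M-V/def2-TZVP//B3LYP-D3(BJ)/def2-SVP in the gas phase.

Do C4-C6 and C9-O8 change together, or one after the other? Along the path C9-O8 changes before C4-C6. The path has a single stage.

You can time each of the two new bonds on its own as well. C9-O8 reaches half of its change at 30% of the stretch of the path in which the bonds change, and then C4-C6 reaches half of its change at 52% of that stretch.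

Look at C4-C6 and C9-O8 once more. At 74% of the stretch of the path in which the bonds change the electronic energy at B3LYP-D3(BJ)/def2-SVP in the gas phase is 9.0 kcal/mol above the complex of the two partners, with C4-C6 at 1.97 Å (bond order 0.72), C9-O8 at 1.39 Å (0.93). At 74% of that stretch the path is not yet at its end: the energy there lies 44.9 kcal/mol above the minimum at the product end of the path. The step as a whole comes with a -35.9 kcal/mol reaction energy in electronic energy between the minima at the two ends of the path at B3LYP-D3(BJ)/def2-SVP in the gas phase.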